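For the step `CO[C:6]1([NH2:4])C[C:8]1(C)C.[NH:3]=[CH2:5]>>[H]/[N:4]=[C:6](\C[C:8](C)(C)[NH:3][CH3:5])OC`, how high is the barrier at each level of theory applied to the same optimised structures, and how far apart do those levels put it?

The ring in which the bonds change has six atoms at the saddle point: H4, N4, C6, C8, N3 and C5. The drawn structures tell what each link of it has to do. In `CO[C:6]1([NH2:4])C[C:8]1(C)C`, a three-membered ring of carbon atoms holds C6, C8 and a methylene carbon. C6 carries the methoxy group and the amino group with N4, and C8 carries two methyl groups. In `[CH2:5]=[NH:3]`, N3 and C5 are joined by a double bond. Going round the ring of the reacting atoms, N4-H4 breaks and C5-H4 forms. C8-C6 breaks, so the three-membered ring opens, and C8-N3 forms. C6-N4 rises to a double bond, and C5-N3 drops to a single bond. Two bonds form and two break in the same step. The product `[H]/[N:4]=[C:6](\C[C:8](C)(C)[NH:3][CH3:5])OC` is an open chain: C8 keeps its two methyl groups and is now bonded to N3, whose methyl group is C5 with H4 added.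

The saddle point and the minima on both sides were optimised at B3LYP-D3(BJ)/def2-SVP. The levels B3LYP/def2-SVP, M06-2X/def2-TZVP and ωB97M-V/def2-TZVP are single points on those geometries. What does going from the geometry's own level to each of these do to the barrier? Barriers are counted from the separated molecules; unless something else is named they are given in electronic energy, in the gas phase, at B3LYP-D3(BJ)/def2-SVP.

Start with the level that keeps the basis set of the geometry's own level: set against B3LYP-D3(BJ)/def2-SVP, B3LYP/def2-SVP//B3LYP-D3(BJ)/def2-SVP raises the barrier, counted from the separated molecules, by 8.2 kcal/mol, both in electronic energy in the gas phase. Next in line, set against B3LYP-D3(BJ)/def2-SVP, M06-2X/def2-TZVP//B3LYP-D3(BJ)/def2-SVP raises the barrier, counted from the separated molecules, by 14.1 kcal/mol, both in electronic energy in the gas phase. The third level remains: set against B3LYP-D3(BJ)/def2-SVP, ωB97M-V/def2-TZVP//B3LYP-D3(BJ)/def2-SVP raises the barrier, counted from the separated molecules, by 15.5 kcal/mol, both in electronic energy in the gas phase.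

What, then, is the barrier at each level? Keeping the structures of the saddle point and of the minima on both sides as B3LYP-D3(BJ)/def2-SVP gave them, the barrier in electronic energy above the separated molecules in the gas phase is 41.7 kcal/mol at B3LYP-D3(BJ)/def2-SVP, 49.9 kcal/mol at B3LYP/def2-SVP, 55.8 kcal/mol at M06-2X/def2-TZVP and 57.2 kcal/mol at ωB97M-V/def2-TZVP.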